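Look at the reactant `O[CH2:9][CH2:6][CH:2]=[O:1]` before anything else. What sits on the reacting atoms? C2 is the formyl carbon, bonded to O1, H2 and the methylene carbon C6. C9 is the neighbour of C6 on the other side and bears the hydroxyl group and H9. The products are `[C-]#[O+]` and `CCO`.

Which bonds have to change? C2-H2 breaks and C9-H2 forms. C9-H9 breaks and C6-H9 forms. C6-C2 breaks, so C2 keeps only O1. The reacting atoms C2, H2, C9, H9 and C6 make a ring of five.

What would you say with no computer at hand? A forecaster who saw only the structures expected a very demanding climb. It reasoned that two hydrogen shifts over short distances and a carbon-carbon cleavage would all have to be partly done in one tight structure. The forecaster thought that no conjugation and no roomy ring could help. For H9, the forecaster pictured an almost symmetric bridge between C9 and C6. It reasoned that the hydroxyl-bearing carbon should give up its hydrogen readily, so that C9-H9 would have changed further than C6-H9.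

The data set of Grambow, Pattanaik and Green reports no path followed down from this saddle point; it checked that the motion of the imaginary mode fits the bonds that change. The saddle point and the energies at B97-D3/def2-mSVP are the set's: enthalpies in the gas phase, each side as the set optimised it, the molecules of a side together as one complex. Ours, at B3LYP-D3(BJ)/def2-SVP on the set's geometries, are the bond orders (Wiberg, IAO basis), the IAO charges and any energy named at that level.

How long are the five bonds at the saddle point? The calculation gives C9-H2 at 1.88 Å and C6-H9 at 1.28 Å and C2-H2 at 1.22 Å and C9-H9 at 1.46 Å and C6-C2 at 2.04 Å at the transition state. Set two of them beside the reactant, which has C9-H9 at 1.11 Å in the reactant and C6-C2 at 1.52 Å.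

Take the H9 bridge. On the bond to C9: the blind forecast of 1.32 Å for C9-H9 at the transition state was 0.14 Å too short, which counts as a hit. On the bond to C6: the forecast of 1.38 Å for C6-H9 was 0.10 Å too long, which counts as a hit. How far has each come? In bond order, C9-H9 stands at 60% of its change in bond order, and C6-H9 stands at 51% of its change in bond order. On these two bonds: the blind forecast that C9-H9 would be further along than C6-H9 at the transition state has the bond orders leaning in its favour: C9-H9 is ahead, though not by enough on every measure for a firm call.

And the carbon-carbon bond? Here C6-C2 stands at 54% of its change in bond order at the transition state, and C6-C2 and C6-H9 are about equally far along at the transition state.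

What about H2? For this hydrogen C2-H2 stands at 18% of its change in bond order at the transition state, and C9-H2 stands at 16% of its change in bond order. Put against the H9 bridge, at the transition state, C2-H2 is less advanced than C9-H9, and at the transition state, C9-H2 is less advanced than C6-H9. Over all five bonds, the several forming and breaking bonds have made 40% of their change in bond order on average at the transition state, and the saddle point is early.

Which motion carries the saddle point? The calculation gives a single imaginary frequency of 1350i cm-1.

How high is it? The calculation gives a 95.3 kcal/mol barrier above the reactant. On the barrier: the blind forecast of 90.0 kcal/mol for the barrier was 5.3 kcal/mol too low. How do the two sides compare? The calculation gives a -1.0 kcal/mol reaction energy. For the way back it gives a reverse barrier above the products' complex that comes to 96.3 kcal/mol.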